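`C[C@H](C1CCC1)[c:5]1[n:7][s:8][c:6](=O)[o:1]1`

The reactant holds a five-membered ring, and this discussion concerns one step of that ring with one substituent. Going round the ring, the atoms are C5, N7, S8, C6 and O1, and O1 closes back onto C5. C5 carries the ring's one carbon substituent, a secondary carbon that bears a methyl group and a cyclobutyl group. C6 stands between S8 and O1 and carries an exocyclic carbonyl oxygen. N7 has C5 and S8 as its neighbours in the ring. The step as drawn is `C[C@H](C1CCC1)[c:5]1[n:7][s:8][c:6](=O)[o:1]1>>C[C@H](C1CCC1)[C:5]#[N+:7][S-:8].O=[C:6]=[O:1]`. On the right of the arrow stand `C[C@@H](C#[N+][S-])C1CCC1` and `O=C=O`. The step drawn here, read from left to right, is a loss of carbon dioxide from a 1,3,4-oxathiazol-2-one to a nitrile sulfide.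

Read from the drawing, two ring bonds break, C5-O1 and S8-C6, and no bond forms. C5 and N7 are drawn with a triple bond on the right of the arrow, with formal charges on N7 and S8. C6 and O1 appear there in carbon dioxide. The methyl and cyclobutyl groups appear unchanged on both sides of the arrow.

From the structures one would expect the formation of carbon dioxide to be set against the loss of the ring's delocalization and the generation of a high-energy dipole. The forecaster reasoned that this balance would call for a thermal push and guessed a barrier height from it. The forecaster judged S8-C6 to be the longer and weaker of the two ring bonds. It expected the negative charge to settle on sulfur as that bond stretched. It pictured C6 moving toward the linear geometry of carbon dioxide at the same time. C5-O1 should let go only once C5-N7 had tightened toward a triple bond. S8-C6 should therefore run ahead along the path. Both bonds should still go within one continuous stage, through one transition state. The forecaster thought that much bond reorganization would remain to be done at that transition state. It expected the product pair to stand higher in energy than the reactant. The transition state should therefore sit at the centre of the path.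

Two matters are to be kept apart in what follows: the height of the climb and the sequence of the bond changes. The path can now be followed from its reactant end. Energies are given in electronic energy at B3LYP-D3(BJ)/def2-SVP in the gas phase, unless something else is named, and a barrier is counted from the minimum at the reactant end of the path. The bond orders are of Wiberg's kind, in the IAO basis. At the low end of the stretch the eye goes to the two ring bonds that are to break: at 1% of the stretch of the path in which the bonds change the electronic energy at B3LYP-D3(BJ)/def2-SVP in the gas phase is 4.7 kcal/mol above the minimum at the reactant end of the path, with C5-O1 at 1.44 Å (bond order 0.97), S8-C6 at 1.84 Å (0.98).

Where does the transition state lie on this stretch? The transition state comes at 48% of the stretch of the path in which the bonds change. The height of that saddle point comes out as a barrier of 31.8 kcal/mol in electronic energy above the minimum at the reactant end of the path at B3LYP-D3(BJ)/def2-SVP in the gas phase. Beside it stands a barrier of 38.2 kcal/mol in electronic energy above the minimum at the reactant end of the path at ωB97M-V/def2-TZVP//B3LYP-D3(BJ)/def2-SVP in the gas phase. The blind forecast of 33.0 kcal/mol for the barrier in electronic energy above the minimum at the reactant end of the path at B3LYP-D3(BJ)/def2-SVP in the gas phase was 1.2 kcal/mol too high, which counts as a hit.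

Which of the two ring bonds moves first along the path? The calculation marks one position on the stretch for each of them. C5-O1 is half changed at 31% of the stretch of the path in which the bonds change, and S8-C6 is half changed at 49% of that stretch. The blind forecast that S8-C6 would change before C5-O1 along the path does not hold: along the path C5-O1 changes before S8-C6. At the saddle point itself, C5-O1 is further along than S8-C6 at the transition state.

How many stages does the path have? The blind forecast that the path would run in one stage holds: the path runs in one stage. As to the place of the saddle point in the reaction, The forecast that the transition state would be central does not hold: judged by how far the bond changes have come, the transition state is late.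

Just beyond the saddle point the ring bonds can be read once more: at 51% of the stretch of the path in which the bonds change the electronic energy at B3LYP-D3(BJ)/def2-SVP in the gas phase is 31.7 kcal/mol above the minimum at the reactant end of the path, with C5-O1 at 2.10 Å (bond order 0.22), S8-C6 at 2.21 Å (0.50). The point at 51% of that stretch is not the path's end: its energy stands 23.0 kcal/mol above the minimum at the product end of the path. The step carries an 8.7 kcal/mol reaction energy in electronic energy between the minima at the two ends of the path at B3LYP-D3(BJ)/def2-SVP in the gas phase.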